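How far along its path does the saddle point of this step lie, and does that go with the other steps of its kind?

Let us start from the drawing: `Cl[C:7]#[N+:2][O-:5].CC/[CH:4]=[CH:8]\C>>CC[C@@H:4]1[C:7](Cl)=[N:2][O:5][C@@H:8]1C`.

Take the reacting atoms one by one. C7 carries a chlorine atom and is drawn with a triple bond to N2. N2 bears a formal positive charge and links C7 to O5, and O5 bears a formal negative charge and has N2 as its one neighbour. The chain of C7, N2 and O5 is the reacting part of the left-hand molecule, and the chlorine atom is its one substituent. On the other side, C4 and C8 are the two carbons of a double bond, and each carries one hydrogen. C4 carries an ethyl group and C8 carries a methyl group, and these two groups are drawn cis on the double bond. Next to C4 stands a methylene carbon, and next to C8 a methyl carbon.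

As drawn, from left to right, this step is a 1,3-dipolar cycloaddition of a nitrile oxide to an alkene.

Now the bonds. Two bonds form, C7-C4 and O5-C8. Each joins one end of the three-atom chain to one end of the double bond: the chlorine-bearing C7 bonds to the ethyl-bearing C4, and O5 bonds to the methyl-bearing C8. No atom leaves, and the product holds every atom of the two partners. C4-C8 drops to a single bond. C7-N2 drops to a double bond, and N2 and O5 carry no formal charge in the product.

The product is a ring of five atoms, running C4, C7, N2, O5, C8 and round to C4. The chlorine atom stays on C7, the ethyl group on C4 and the methyl group on C8. C4 and C8 are now stereocentres, each still with its one hydrogen.

The path runs from the complex of the two partners, through the saddle point, to this product. At the saddle point the reacting atoms C7, N2, O5, C8 and C4 form a ring of five atoms.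

A bond's progress is the share made of its change in Wiberg bond order from end to end of the path; the energies, electronic, in the gas phase, at B3LYP-D3(BJ)/def2-SVP, count from the complex of the two partners. This step's barrier is 9.3 kcal/mol and its reaction energy -49.8 kcal/mol. The saddle point has C7-C4 at 2.32 Å (bond order 0.23) and O5-C8 at 2.47 Å (bond order 0.16). On the mean the two forming bonds have come 21% of their way at the saddle point; the 1,461 steps of its class computed alike show a median of 26%, eight of ten between 21% and 31%: this step lies at the lower edge of that span, within a point of its end. Up to a reaction energy of -34.6 kcal/mol, their median, these steps make up the more downhill half, with saddle points at a median of 24%; the other half at 29%: in this class the bonds have come less far at the saddle points of the more downhill steps; this step is of the more downhill half. Taken class by class, 87 classes computed alike: the classes' saddle points lie at a median of 27% in the third with the most downhill median reaction energies (-107.9 kcal/mol to -31.5 kcal/mol), 39% in the middle third, 51% in the third at the uphill end (-9.5 kcal/mol to +39.7 kcal/mol); this step's class, at -34.6 kcal/mol, belongs to the first third; for related steps textbooks know this direction, the more downhill the earlier the saddle point, as the Hammond postulate. Within 5 points of the median of this step's class: there lie eight of ten or more of its steps, and so much a next step of the class has to allow for; less far the more downhill that next step is. For steps of this kind the more reliable ωB97M-V/def2-TZVP puts the reaction energy about 10 kcal/mol lower than B3LYP-D3(BJ)/def2-SVP does, which would make it about -60 kcal/mol for this step. At ωB97M-V/def2-TZVP the median reaction energy for this step's class would be about -45 kcal/mol in place of -34.6 kcal/mol.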